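`C[SiH:5](C)[C@H:9]1[CH:1]=[CH:2][CH:7]=[C:3]1c1ccc(Cl)cc1`

Si5-C1 forms and Si5-C9 breaks, and those are the whole of the bond making and bond breaking in this step. Nothing comes in from outside and nothing leaves: one molecule rearranges into an isomer of itself. The atom that changes partners is Si5, which carries two methyl groups and one hydrogen, and all three stay on it.

The starting material is `C[SiH:5](C)[C@H:9]1[CH:1]=[CH:2][CH:7]=[C:3]1c1ccc(Cl)cc1`. Its ring is a five-membered ring of carbon atoms alone, and it holds two carbon-carbon double bonds. C9 is the saturated ring carbon: it carries Si5 and one hydrogen, and it is bonded to C1 on one side and C3 on the other. One double bond joins C1 and C2, the other joins C7 and C3, and a single bond links C2 and C7. C1, C2 and C7 each carry one hydrogen. C3 carries the aryl group, a phenyl ring with a chlorine opposite its link to C3. In the starting material, then, the silicon-bearing carbon and the aryl-bearing carbon are direct neighbours, and the silicon goes to the neighbour of C9 on the side away from the aryl group.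

The ring bonds have to change with it. C9-C3 rises to a double bond and C2-C7 rises to a double bond, while C1-C2 drops to a single bond and C7-C3 drops to a single bond.

The product is `C[SiH:5](C)[C@@H:1]1[CH:9]=[C:3](c2ccc(Cl)cc2)[CH:7]=[CH:2]1`. C1 is now the saturated ring carbon, with Si5 and one hydrogen on it. C9 keeps its hydrogen and is now a doubly bonded ring carbon. The chlorophenyl group stays on C3, which now lies one atom away from the silicon-bearing carbon, with C9 between them. The product ring is again five-membered and holds two double bonds.

43 reactions that we have computed ourselves make up a card of this reaction's class: each, as drawn, a [1,5]-sigmatropic shift of a silyl group around a cyclopentadiene ring, each with a path that joins its two ends; all of them are computed here along the path that moves the silyl group from the saturated ring carbon to the neighbouring ring carbon on the side away from the ring's other group, and start from a 5-(dimethylsilyl)cyclopentadiene with a group at position 1, a 5-silylcyclopentadiene with a group at position 1 or a 5-(trimethylsilyl)cyclopentadiene with a group at position 1; the card was counted without this reaction, of which the same holds. At ωB97M-V/def2-TZVP//B3LYP-D3(BJ)/def2-SVP in the gas phase, all energies are electronic; a barrier counts from the minimum at the reactant end of the path. The card's barriers have a median of 12.8 kcal/mol, which is the card's estimate for this reaction; eight of ten lie between 12.3 kcal/mol and 14.3 kcal/mol. Tried on its own members, each left out in turn, the median of the others misses the calculated barrier by 0.7 kcal/mol on the mean; 91% of these estimates lie within two kcal/mol. For this reaction the calculation gives a barrier of 13.3 kcal/mol. That lies inside the span of the card's middle eight tenths. The estimate missed by 0.5 kcal/mol, too low; that is about as large as the card's mean error of 0.7 kcal/mol. At the saddle point, for Si5-C1 the card's middle eight tenths run from 2.14 Å to 2.20 Å; the median of all, 2.15 Å, is the estimate; the calculated length, 2.18 Å, lies 0.03 Å from it; for Si5-C9 the card's middle eight tenths run from 2.14 Å to 2.19 Å; the median of all, 2.16 Å, is the estimate; the calculated length, 2.19 Å, lies 0.03 Å from it. The saddle point is central, judged by how far the bond changes have come.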